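I start with what the forecaster had. It had the structures, the bonds that change, the level and the medium. It had no number from the calculation, so I begin with what the drawing alone gives. Here is the step: `C[N+:9](=[CH2:5])[CH2-:2].C[CH:6]=[CH2:3]>>C[N:9]1[CH2:5][CH2:3][C@@H:6](C)[CH2:2]1`. As drawn, from left to right, this step is a 1,3-dipolar cycloaddition of an azomethine ylide to an alkene. Partner A is `[CH2:5]=[N+:9]([CH2-:2])C`, which bears C2, C5 and N9, and partner B is `[CH2:3]=[CH:6]C`, which bears C3 and C6.

I read the drawing before anything else. C2 and C5 are the end carbons of partner A, both bonded to N9. N9 bears a methyl group and the formal positive charge. C2 bears the formal negative charge. In partner B, C6 bears the methyl group and C3 is the bare methylene end. Two bonds must form, C5-C3 and C2-C6. C3-C6 and C5-N9 each drop to a single bond. The product holds a five-membered ring of N9, C5, C3, C6 and C2. That much I can commit to.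

Now the forecaster's reasoning, told before any number. The forecaster reasoned that two new bonds with none broken would make a strongly exothermic step. Such a step should have an early transition state with both forming bonds still long. The forecaster judged partner A to be a very electron-rich dipole. It reasoned that a dipole so reactive should meet a modest electronic barrier. It expected the main free-energy cost to come from bringing two molecules together and freezing their motion. It guessed a figure for the barrier from those two parts. The forecaster reasoned that C3, with no substituent, would be the more accessible end. C5-C3 should then be further advanced, and C2-C6 should lag at a longer distance. It guessed a length for each bond.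

I turn to the calculation now, one question at a time. How high is the climb? The level is ωB97M-V/def2-TZVP//B3LYP-D3(BJ)/def2-SVP in the gas phase, the energies are given in free energy (harmonic, 1 atm) and a barrier is counted from the separated molecules, unless something else is named. The calculation gives a barrier of 14.4 kcal/mol above the separated molecules, in free energy (harmonic, 1 atm) at ωB97M-V/def2-TZVP//B3LYP-D3(BJ)/def2-SVP in the gas phase. The blind forecast of 22.0 kcal/mol for the barrier in free energy (harmonic, 1 atm) above the separated molecules at ωB97M-V/def2-TZVP//B3LYP-D3(BJ)/def2-SVP in the gas phase proved 7.6 kcal/mol too high.

What does reshaping each partner cost? The electronic distortion energy of partner A at B3LYP-D3(BJ)/def2-SVP in the gas phase, 5.0 kcal/mol, is larger than that of partner B, 3.8 kcal/mol. Next comes an electronic interaction energy of -11.5 kcal/mol between the two distorted partners at the transition state at B3LYP-D3(BJ)/def2-SVP in the gas phase. Past the saddle point, the path ends at a -53.8 kcal/mol reaction energy between the separate, relaxed molecules of the two sides, in free energy (harmonic, 1 atm) at ωB97M-V/def2-TZVP//B3LYP-D3(BJ)/def2-SVP in the gas phase.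

I move on to the geometry of the saddle point, one new contact at a time. The optimised structure has C5-C3 measuring 2.50 Å at the transition state. The forecast of 2.20 Å for C5-C3 proved 0.30 Å too short. The other contact is next, and the same structure has C2-C6 measuring 2.52 Å. The forecast of 2.35 Å for C2-C6 proved 0.17 Å too short. For scale, I set beside them C5-C3 measuring 1.55 Å at the product end of the path and C2-C6 measuring 1.56 Å.

Lengths alone leave me short, so I want bond orders, and I fix their meaning now. Bond orders are Wiberg bond orders in the IAO basis and charges are IAO charges, at B3LYP-D3(BJ)/def2-SVP. The new contacts show a bond order of 0.24 for C5-C3 at the transition state and a bond order of 0.23 for C2-C6. The old bonds show a bond order of 1.34 for C5-N9, a bond order of 1.34 for N9-C2 and a bond order of 1.70 for C3-C6.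

How far have the new bonds come? C5-C3 has covered 21% of the way to its product bond order. C2-C6 has covered 20% of the way to its product bond order. On average the two forming bonds stand at 21% of their change in bond order. At the transition state, C5-C3 and C2-C6 are about equally far along. And the path as a whole? Along the path the bonds change in one stage. One question remains, the position of the saddle point. The blind forecast that the transition state would be early holds: the saddle point is early.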